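In `C1CC1[N+:4](=[CH2:5])[O-:9].O=C(C(F)(F)F)[CH:7]=[CH2:1]>>O=C(C(F)(F)F)[C@@H:7]1[CH2:5][N:4](C2CC2)[O:9][CH2:1]1`, the cyclopropyl group sits on N4 of the nitrone, the middle atom of a three-atom chain of C5, N4 and O9. N4 bears the formal positive charge and O9 the formal negative charge, and C5 is a methylene end joined to N4 by a double bond. On the other partner, C7 carries the trifluoroacetyl group, a carbonyl whose carbon also holds the trifluoromethyl group, and C1 is the methylene end of the double bond to C7. The three-membered cyclopropyl ring, the carbonyl and the trifluoromethyl group stand unchanged in the product. Every atom of both reactants stands in the product as well. The hydrogens also stay in place: C5 and C1 keep two each and C7 keeps one.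

Reading across the arrow, the product joins C5 to C7 and O9 to C1. Each end of the three-atom chain thus meets one end of the two-atom unit. The new ring as drawn holds five atoms: O9, N4, C5, C7 and C1, with C1 closing back on O9. Two new bonds appear: C5-C7 forms and O9-C1 forms. C5-N4 drops to a single bond, and C7-C1 drops to a single bond. The link between N4 and O9 is drawn single on both sides of the arrow. The formal charges are gone in the product, where N4 bears three single bonds, to O9, to C5 and to the cyclopropyl group. C7 ends up as a ring carbon flanked by the methylene groups C5 and C1, and it keeps the trifluoroacetyl group. The product is drawn with one configuration at this stereocentre. The saddle point of this step is endo, with the trifluoroacetyl carbonyl s-cis to the reacting C7-C1 double bond, and at the saddle the reacting atoms form a ring of five atoms.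

Energies are electronic, at B3LYP-D3(BJ)/def2-SVP; the barrier is counted from the complex of the two partners; each number in a solvent rests on single points at the gas-phase geometries and is set against the gas phase; 0.5 kcal/mol or less counts as about the same. The calculation gives this cycloaddition a barrier of 9.0 kcal/mol in the gas phase. Acetonitrile lowers the barrier by 0.2 kcal/mol in the conductor-like model and lowers it by 0.6 kcal/mol in SMD: the first counts as about the same as in the gas phase. Toluene lowers the barrier by 0.1 kcal/mol in the conductor-like model and lowers it by 0.2 kcal/mol in SMD: both count as about the same as in the gas phase. In the conductor-like model the barrier comes out about the same in acetonitrile and in toluene: 0.1 kcal/mol apart. Charges are IAO charges. The labelled atoms are the methylene end C1 and its neighbour C7 on the ketone partner and C5, N4 and O9 of the nitrone; at them C5-C7 forms, O9-C1 forms, C5-N4 drops to a single bond and C7-C1 drops to a single bond. Signs aside, the labelled atoms bear 0.33 e less charge at the transition state than at the reactant end of the path. Take 100 steps computed alike whose labelled atoms bear over 0.10 e less charge, signs aside, at the transition state: acetonitrile in the conductor-like model lowers the barrier in 31 of them, leaves it about the same in 38 and raises it in 31; this step is among the 38 with about the same barrier; in SMD acetonitrile lowers this step's barrier.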